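`COC(=O)[C:7]1=[C:2](C(F)F)[N:4](C)[C:3](=[O:10])[C:8]1=[O:6]>>COC(=O)[C:7](/[C:2](C(F)F)=[N:4]/C)=[C:8]=[O:6].[C-:3]#[O+:10]`

`COC(=O)[C:7]1=[C:2](C(F)(F)F)[N:4](C)[C:3](=[O:10])[C:8]1=O>>COC(=O)[C:7](/[C:2](C(F)(F)F)=[N:4]/C)=[C:8]=O.[C-:3]#[O+:10]`

Read from left to right, both reactions drawn here are of one class: each is a loss of carbon monoxide from a pyrrole-2,3-dione to an imidoylketene.

The single change between the two structures stands on C2: the difluoromethyl member carries a difluoromethyl group there, the trifluoromethyl member a trifluoromethyl group. The rest of the two drawings is the same. Each reactant is a five-membered ring of C2, N4, C3, C8 and C7. N4 bears a methyl group, C7 bears a methyl ester, and C3 and C8 are neighbouring ring carbonyl carbons, with O10 on C3. A double bond joins C7 and C2. In both members two bonds break, N4-C3 and C3-C8, and no bond forms. C3 leaves the ring with O10, and the C3-O10 bond, drawn double in the reactant, is drawn triple in the carbon monoxide product. The ring opens to a chain. N4-C2 rises to a double bond, C7-C2 drops to a single bond, and C8-C7 rises to a double bond. C2 is an end of neither breaking bond, so the changed group stands on an atom that loses no bond and gains none; that atom is bonded to N4, one end of N4-C3. The ester group on C7 and the methyl group on N4 stay attached. The products of each member are carbon monoxide and an open-chain imidoylketene, in which C2 is the imine carbon and C8 the ketene carbon.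

One set of geometries, from B3LYP-D3(BJ)/def2-SVP, serves both levels; two barriers that lie 1.0 kcal/mol or less apart count as too close to call; electronic energy and the gas phase hold for every barrier here; the zero of both barriers is the reactant at its lowest located minimum.

The barriers at B3LYP/def2-SVP are 47.0 kcal/mol for the difluoromethyl member and 43.8 kcal/mol for the trifluoromethyl member; the trifluoromethyl member's is the lower by 3.2 kcal/mol.

At B3LYP-D3(BJ)/def2-SVP the barrier is 46.5 kcal/mol for the difluoromethyl member and 43.3 kcal/mol for the trifluoromethyl member; between the two lies a gap of 3.2 kcal/mol, the trifluoromethyl member being the lower.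

With the change of level the difluoromethyl member's barrier moves by -0.5 kcal/mol and the trifluoromethyl member's by -0.5 kcal/mol: taken as the trifluoromethyl member's barrier less the difluoromethyl member's, the gap is -3.2 kcal/mol before the change and after, no move to the tenth.

With 202 pairs of 139 reactions of this class counted, barriers move by 0.6 kcal/mol in the median, gaps by 0.2 kcal/mol, each taken without its sign; in eight of ten pairs the gap moves by 0.3 kcal/mol at most; 143 of the pairs have a gap that is called at B3LYP/def2-SVP: at B3LYP-D3(BJ)/def2-SVP the order is kept in 136 of these, turned round in none and too close to call in 7; this pair is one of those counted.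

As for a further pair of this class, the gap at B3LYP/def2-SVP carries over to B3LYP-D3(BJ)/def2-SVP as it is, within 0.3 kcal/mol in eight cases of ten; a barrier by itself moves by 0.6 kcal/mol in the median, at least twice as far as a gap (0.2 kcal/mol); none of these numbers says how accurate either level is.

Here the gap moves by 0.0 kcal/mol and so lies within the 0.3 kcal/mol that eight of ten keep; the order of the two holds, with the trifluoromethyl member the lower at B3LYP/def2-SVP as at B3LYP-D3(BJ)/def2-SVP.

How often such an estimate holds was counted on some computed cases of the class; for further cases it may hold less often.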